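The nitrile sulfide `Fc1ccccc1[C:9]#[N+:8][S-:3]` carries a phenyl ring on C9, and that ring has a fluorine on the carbon next to the point of attachment. C9 is joined by a triple bond to N8, which bears the formal positive charge, and N8 is joined by a single bond to the terminal S3, which bears the formal negative charge. The partner `FC(F)[C:2]#[CH:4]` is a terminal alkyne: C4 carries a hydrogen, and C2 carries a difluoromethyl group. Each partner thus offers two ends: C9 and S3 at the ends of the three-atom chain, C4 and C2 at the ends of the triple bond. The alkyne can meet the chain in two orientations, and the product shows the one taken here. The product `Fc1ccccc1-[c:9]1[n:8][s:3][c:2](C(F)F)[cH:4]1` is an isothiazole, a five-membered ring of S3, N8, C9, C4 and C2. The phenyl ring stays on C9 and the difluoromethyl group stays on C2, so the two substituents stand on ring carbons with C4 between them, and the difluoromethyl group sits on the ring carbon bonded to sulfur. Two bonds form, C9-C4 and S3-C2, in the same step. C9-N8 and C4-C2, drawn as triple bonds in the reactants, are ring bonds in the product. Every atom of both reactants is present in the product. How high is the barrier of this step?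

Energies are electronic, at B3LYP-D3(BJ)/def2-SVP; the barrier is counted from the complex of the two partners; each number in a solvent rests on single points at the gas-phase geometries and is set against the gas phase; 0.5 kcal/mol or less counts as about the same. The barrier belongs to the step that joins C9 to C4 and S3 to C2. The calculation finds a barrier of 14.2 kcal/mol in the gas phase. N8 stands between C9 and S3 and takes up no new bond. The conductor-like model lowers the barrier by 0.5 kcal/mol in acetonitrile and lowers it by 0.2 kcal/mol in toluene: both count as about the same as in the gas phase. C4 keeps its hydrogen through the step. SMD lowers the barrier by 0.7 kcal/mol in acetonitrile and leaves it unchanged to the tenth of a kcal/mol in toluene: the second counts as about the same as in the gas phase. For each solvent the two continuum models, the conductor-like one and SMD, give barriers within 0.5 kcal/mol of each other. The charges are IAO charges. The labelled atoms are the terminal sulfur S3, the nitrogen N8, the nitrile carbon C9 bearing the phenyl ring, the alkyne carbon C2 bearing the difluoromethyl group and the alkyne carbon C4 bearing hydrogen; C9-C4 and S3-C2 form at them, and C9-N8 and C4-C2 are the triple bonds as drawn that are ring bonds in the product. At the transition state the labelled atoms bear about as much charge, signs aside, as at the reactant end of the path. Take 100 steps computed alike whose labelled atoms bear about as much charge, signs aside, at the transition state: acetonitrile in the conductor-like model lowers the barrier in 51 of them, leaves it about the same in 33 and raises it in 16; this step is among the 33 with about the same barrier; in SMD acetonitrile lowers this step's barrier.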